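`F[Si:3](F)(F)[CH2:9]/[CH:2]=[CH:1]/Cl>>F[Si:3](F)(F)[C@H:1](Cl)[CH:2]=[CH2:9]`

`F[Si:3](F)(F)[CH2:9]/[CH:2]=[CH:1]/c1cccnc1>>F[Si:3](F)(F)[C@@H:1](c1cccnc1)[CH:2]=[CH2:9]`

As drawn, from left to right, either reaction is a 1,3-silyl shift of an allylsilane.

Both reactions share one reacting frame. A silicon atom, Si3, carries three fluorines and is bound to the methylene carbon C9; C9 is joined to C2, and C2 is joined by a double bond to C1. The bond changes are the same in the chloro member and the 3-pyridyl member. Si3-C9 breaks and Si3-C1 forms, so the trifluorosilyl group ends on the opposite terminus of the three-carbon chain. C9-C2 rises to a double bond, and C2-C1 drops to a single bond. The one group that is changed sits directly on a reacting atom: C1, the carbon that receives the new bond to Si3. In the chloro member this group is a chlorine atom. In the 3-pyridyl member it is a pyridine ring, attached through a ring carbon with one further ring carbon between that point and the ring nitrogen. Each product has a terminal alkene, with C9 as its methylene end. C1 is now a stereocentre bearing a hydrogen atom, the trifluorosilyl group, the vinyl unit and the varied group.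

The geometries come from the gas phase for both media; the numbers compared are electronic energies at B3LYP-D3(BJ)/def2-SVP; two barriers that lie 1.0 kcal/mol or less apart count as too close to call; either member's barrier starts from the reactant at its lowest located minimum.

In the gas phase one finds a barrier of 50.8 kcal/mol for the chloro member and of 47.6 kcal/mol for the 3-pyridyl member; between the two lies a gap of 3.2 kcal/mol, the 3-pyridyl member being the lower.

In a conductor-like polarizable continuum model of toluene, the chloro member has a barrier of 49.9 kcal/mol and the 3-pyridyl member one of 46.6 kcal/mol; between the two lies a gap of 3.3 kcal/mol, the 3-pyridyl member being the lower.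

Going from the gas phase to the conductor-like model of toluene, the barrier of the chloro member moves by -0.9 kcal/mol, that of the 3-pyridyl member by -1.0 kcal/mol; taken as the 3-pyridyl member's barrier less the chloro member's, the gap is -3.2 kcal/mol in the gas phase and -3.3 kcal/mol in the conductor-like model of toluene, a move of 0.1 kcal/mol.

With 245 pairs of 186 reactions of this class counted, 0.6 kcal/mol is the median size of a barrier's move and 0.2 kcal/mol that of a gap's; eight of ten gaps move by 0.5 kcal/mol or less; of the 158 pairs whose gap is called in the gas phase, the order in the conductor-like model of toluene is the same in 154, the reverse in none and too close to call in 4; this pair is among those counted.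

With a further pair of the class in view, the gap in the gas phase carries over to the conductor-like model of toluene as it is, within 0.5 kcal/mol in eight cases of ten; against a gap's 0.2 kcal/mol, a barrier's own median move is 0.6 kcal/mol: twice as much or more; these numbers are on the change of medium alone, not on how true the continuum model is.

Here the gap moves by 0.1 kcal/mol, which is within the allowance of 0.5 kcal/mol; and the order stands: the lower barrier is the 3-pyridyl member's in the gas phase and in the conductor-like model of toluene.

How often such an estimate holds was counted on some computed cases of the class; for further cases it may hold less often.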